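`O=c1o[cH:8][cH:9][cH:1][c:3]1F.Br[C:2]#[CH:7]>>O=C1O[C@@H:8]2[CH:9]=[CH:1][C@@:3]1(F)[CH:7]=[C:2]2Br`

`O=c1o[cH:8][cH:9][cH:1][c:3]1F.[CH:7]#[CH:2]>>O=C1O[C@H:8]2[CH:9]=[CH:1][C@:3]1(F)[CH:7]=[CH:2]2`

The two reactions drawn here belong to one class: read from left to right, each is a Diels-Alder reaction of a 2-pyrone with an alkyne.

The bromo member and the hydrogen member start from one and the same pyrone: a six-membered lactone ring with a fluorine on the carbon next to the carbonyl. That fluorine carbon is C3; going on around the ring come C1, C9 and C8, and C8 is tied to the ring oxygen. The partner is an alkyne of two carbons, C2 and C7, and C7 carries a hydrogen in both members. The bond changes are shared as well. Two bonds form, C3-C7 and C8-C2, and no bond breaks. Inside the pyrone, C3-C1 and C9-C8 drop to single bonds and C1-C9 rises to a double bond, while C7-C2 drops from a triple to a double bond. The one change between the members sits on C2: the bromo member has a bromine there, the hydrogen member a hydrogen. C2 is an atom that gains a bond, so the group stands directly on a reacting carbon. Each product is a bridged bicyclic lactone with C3 and C8 as bridgeheads and the fluorine on C3. The three bridges are the lactone unit, the C1-C9 double bond and the C7-C2 double bond. C2 carries the bromine in the bromo member's product and a hydrogen in the hydrogen member's.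

All barriers here come from one level, B3LYP-D3(BJ)/def2-SVP, in the gas phase; no structure is optimised anew for the other kind of energy: geometries and harmonic frequencies are those of B3LYP-D3(BJ)/def2-SVP; gaps of 1.0 kcal/mol or less are left uncalled; the two barriers have the same kind of zero: the separated molecules; zero-point-corrected means that the zero-point energy of the harmonic vibrations is added to the electronic energy.

For the bromo member the barrier in electronic energy is 16.7 kcal/mol, for the hydrogen member it is 17.4 kcal/mol, a gap of 0.7 kcal/mol: too close to call.

In the zero-point-corrected energy, the bromo member has a barrier of 17.2 kcal/mol and the hydrogen member one of 18.3 kcal/mol; the bromo member's is the lower by 1.1 kcal/mol.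

The bromo member's barrier moves by +0.5 kcal/mol from electronic energy to the zero-point-corrected energy, the hydrogen member's by +0.9 kcal/mol; the gap between the two, counted as the hydrogen member's barrier less the bromo member's, changes from +0.7 kcal/mol to +1.1 kcal/mol, by 0.4 kcal/mol.

With 533 pairs of 315 reactions of this class counted, a gap moves by 0.2 kcal/mol in the median where a barrier moves by 0.7 kcal/mol (sizes alone), and by 0.3 kcal/mol or less in eight pairs of ten; where the gap is called in electronic energy, in 344 pairs, the order holds in the zero-point-corrected energy in 336, turns in none and is too close to call in 8; the count takes in this pair too.

With a further pair of the class in view, the gap in the zero-point-corrected energy is estimated as the gap in electronic energy, plus or minus 0.3 kcal/mol in eight cases of ten; the barriers themselves move at least twice as far: 0.7 kcal/mol in the median against 0.2 kcal/mol; the 0.3 kcal/mol comes from the spread of the gaps' moves and says nothing of the error of the harmonic treatment.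

For this pair the gap's move is 0.4 kcal/mol: beyond the 0.3 kcal/mol that covers eight cases of ten; too close to call in electronic energy, the pair's order is called in the zero-point-corrected energy: the bromo member has the lower barrier.

How often such an estimate holds was counted on some computed cases of the class; for further cases it may hold less often.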